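Which bonds have to be made and which broken in `[N-:3]=[N+:6]=[O:4].C1CC1[CH:2]=[CH2:8]>>C1CC1[C@@H:2]1[O:4][N:6]=[N:3][CH2:8]1`? Two bonds form, O4-C2 and N3-C8, and none breaks. As drawn, from left to right, this step is a 1,3-dipolar cycloaddition of nitrous oxide to an alkene. What are the two molecules? Nitrous oxide, `[N-:3]=[N+:6]=[O:4]`, is a chain of three atoms, with the formal negative charge on the terminal N3, the formal positive charge on the central N6, and O4 at the other end. The alkene, `C1CC1[CH:2]=[CH2:8]`, has its double bond between C2 and C8: C2 bears a hydrogen and the cyclopropyl group, and C8 is the methylene end. And the double bonds at the reacting atoms? O4-N6 drops to a single bond, and C2-C8 drops to a single bond. The product, `C1CC1[C@@H:2]1[O:4][N:6]=[N:3][CH2:8]1`, has a new five-membered ring: C2 now bears O4 beside the cyclopropyl group, C8 bears N3, and the formal charges are gone. Gas phase, electronic energies, barriers from the separated molecules; the geometries come from B3LYP-D3(BJ)/def2-SVP. From M06-2X/def2-TZVP to ωB97M-V/def2-TZVP this step's barrier goes from 30.5 kcal/mol to 27.8 kcal/mol: by -2.7 kcal/mol. In its class the 284 steps computed alike have a median move of -2.9 kcal/mol; eight of ten of those steps lie between -3.3 kcal/mol and -2.6 kcal/mol: this step lies inside that span. What carries over to a next step computed alike is the barrier at M06-2X/def2-TZVP plus the class's median, with an allowance of 0.4 kcal/mol, as an estimate of the barrier at ωB97M-V/def2-TZVP: it held in eight of ten or more of these steps. The bare distance between this step's two barriers is 2.7 kcal/mol; with the median added the sum reads 27.6 kcal/mol and misses by 0.2 kcal/mol: within the allowance. The 284 steps counted include this step.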